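`CO[C@@H:4](C)[CH2:3][O:7][CH:5]=[O:8]>>CO[C:4](C)=[CH2:3].[O:7]=[CH:5][OH:8]`

`CC[C@@H:4](C)[CH2:3][O:7][CH:5]=[O:8]>>CC[C:4](C)=[CH2:3].[O:7]=[CH:5][OH:8]`

As drawn, from left to right, either reaction is an ester pyrolysis (syn elimination of an acid from a carboxylic or carbonic ester).

The 2-methoxypropyl member and the 2-methylbutyl member both start from a formate ester in which O7 is bonded to the methylene carbon C3, and C3 to C4, a carbon that carries H4 and a methyl group. The formyl carbon C5 bears O7 and the carbonyl oxygen O8. In both, the H4-O8 bond forms, while H4-C4 and C3-O7 break; C4-C3 and O7-C5 each rise to a double bond, and C5-O8 drops to a single bond. The reacting atoms form a ring of six atoms at the transition state. The one change stands directly on C4, the atom that gives up H4: the 2-methoxypropyl member has a methoxy group there, the 2-methylbutyl member an ethyl group. Each reaction gives formic acid, built from O7, C5, O8 and H4, and an alkene with C3 as its methylene end and the changed group still on C4.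

Either member's barrier starts from the reactant at its lowest located minimum; both kinds of energy rest on the geometries computed at B3LYP-D3(BJ)/def2-SVP, and the harmonic frequencies are computed there too; gaps of 1.0 kcal/mol or less are left uncalled; the level B3LYP-D3(BJ)/def2-SVP and the gas phase apply to every barrier here; for the free energies every molecule counts as an ideal gas at 1 atm and 298.15 K. The 2-methoxypropyl member's barrier stands at 53.0 kcal/mol and the 2-methylbutyl member's at 49.8 kcal/mol in electronic energy, a gap of 3.2 kcal/mol with the 2-methylbutyl member as the lower. In free energy one finds a barrier of 47.9 kcal/mol for the 2-methoxypropyl member and of 44.9 kcal/mol for the 2-methylbutyl member; the gap is 3.0 kcal/mol, and the lower barrier is the 2-methylbutyl member's. From electronic energy to free energy the 2-methoxypropyl member's barrier moves by -5.1 kcal/mol and the 2-methylbutyl member's by -4.9 kcal/mol; with its sign, as the 2-methylbutyl member's barrier less the 2-methoxypropyl member's, the gap reads -3.2 kcal/mol and then -3.0 kcal/mol: a move of 0.2 kcal/mol. Taking the counted pairs of the class together, 195 pairs of 216 reactions, barriers move by 4.7 kcal/mol in the median, gaps by 0.5 kcal/mol, each taken without its sign; in eight of ten pairs the gap moves by 1.1 kcal/mol at most; among the 136 pairs with a called gap in electronic energy the order is the same in free energy for 125, the other way round for none and too close to call for 11; this pair is among those counted. If a further pair of this class is in question, the gap in free energy is estimated as the gap in electronic energy, plus or minus 1.1 kcal/mol in eight cases of ten; the barriers themselves move at least twice as far: 4.7 kcal/mol in the median against 0.5 kcal/mol; none of these numbers says how accurate the harmonic treatment is. Worked on this pair: a move of 0.2 kcal/mol, within the allowance of 1.1 kcal/mol; the 2-methylbutyl member has the lower barrier in electronic energy and in free energy alike: the order holds.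

How often such an estimate holds was counted on some computed cases of the class; for further cases it may hold less often.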